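I start with the drawn reactant, `OC[c:4]1[cH:2]cc[c:5]([O:8][CH2:6][CH:10]=[CH2:9])[cH:3]1`. An allyl ether hangs on ring carbon C5 through O8. Next to C5 sits C3, which bears a hydrogen. Next to C3 sits C4, which bears the hydroxymethyl group. The allyl chain runs O8, C6, C10, C9.

What must happen to reach `OC[C:4]1=[CH:2]C=C[C:5](=[O:8])[C@@H:3]1[CH2:9][CH:10]=[CH2:6]`? C3-C9 forms. O8-C6 breaks. C5-O8 rises to a double bond, and so does C6-C10. C10-C9 drops to a single bond. C3 ends up with four single bonds and becomes a stereocentre. Six of the labelled atoms make up the ring at the saddle point, and its shape is a boat. I commit to that picture and move on.

Now the energies, blind. The forecaster reasoned that the ring gives up its delocalisation on the way to the dienone, so the step should cost energy. It thought that the new allyl group next to the hydroxymethyl group would add to that cost. For the barrier, the forecaster argued that the boat shape should cost extra over a chair. It expected the neighbouring hydroxymethyl group to add something as well.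

I need a convention before any number: energies are given in electronic energy at ωB97M-V/def2-TZVP//B3LYP-D3(BJ)/def2-SVP in the gas phase, unless something else is named, and a barrier is counted from the reactant at its lowest located minimum. The saddle point then stands at a barrier of 44.5 kcal/mol in electronic energy above the reactant at its lowest located minimum at ωB97M-V/def2-TZVP//B3LYP-D3(BJ)/def2-SVP in the gas phase. On the height of the climb, the blind forecast of 38.0 kcal/mol for the barrier in electronic energy above the reactant at its lowest located minimum at ωB97M-V/def2-TZVP//B3LYP-D3(BJ)/def2-SVP in the gas phase lies 6.5 kcal/mol under the calculated value. The blind forecast of 8.0 kcal/mol for the reaction energy in electronic energy between the separate, relaxed molecules of the two sides at ωB97M-V/def2-TZVP//B3LYP-D3(BJ)/def2-SVP in the gas phase lies 0.3 kcal/mol over the calculated value and counts as a hit.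

That was the bare electronic energy. I go through the other kinds one by one. Zero-point energy comes next: going from electronic energy to electronic energy with zero-point energy at B3LYP-D3(BJ)/def2-SVP in the gas phase lowers the barrier, counted from the reactant at its lowest located minimum, by 1.7 kcal/mol. The enthalpy of activation is the difference in enthalpy between the saddle point and the reactant, thermal terms included. For this step, going from electronic energy to enthalpy at B3LYP-D3(BJ)/def2-SVP in the gas phase lowers the barrier, counted from the reactant at its lowest located minimum, by 2.0 kcal/mol. Then the harmonic free energy: going from electronic energy to free energy (harmonic, 1 atm) at B3LYP-D3(BJ)/def2-SVP in the gas phase moves the barrier, counted from the reactant at its lowest located minimum, by 0.9 kcal/mol, which counts as about the same. With the low modes treated after Grimme and the other standard state, I arrive at a barrier of 43.2 kcal/mol in free energy (low modes after Grimme, 1 M) above the reactant at its lowest located minimum at ωB97M-V/def2-TZVP//B3LYP-D3(BJ)/def2-SVP in the gas phase.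

One thing is left, the starting point of the count. Counting from the other zero, I get a barrier of 43.9 kcal/mol in electronic energy above the minimum at the reactant end of the path at ωB97M-V/def2-TZVP//B3LYP-D3(BJ)/def2-SVP in the gas phase.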